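Student: What happens when `COC(=O)[C:2]1=[C:6](COC(C)=O)[CH2:4][S:5](=O)(=O)[CH2:9]1>>COC(=O)[C:2]([C:6](COC(C)=O)=[CH2:4])=[CH2:9].O=[S:5]=O` runs, how high is the way over, and what does the top of that way look like?

Tutor: Let us go with a forecaster who saw only these structures and walk forward from there. The forecaster thought at once that C4-S5 and C9-S5 should break in one event, through a single transition state.

As drawn, from left to right, this step is a cheletropic loss of sulfur dioxide from a 3-sulfolene to a diene.

Before we go on, read the ring as it is drawn, atom by atom. It has five atoms: S5, C4, C6, C2 and C9. S5 carries two oxygens and is bonded to C4 and to C9. C2 and C6 share the ring double bond. C2 carries the ester group, and C6 carries the acetoxymethyl group. C9 is bonded to C2, and C4 is bonded to C6. On the right of the arrow, C4-S5 and C9-S5 are gone, so sulfur dioxide leaves as a molecule of its own. C4-C6 and C2-C9 each rise to a double bond, and C6-C2 drops to a single bond, so C4 and C9 become the two methylene ends of the diene.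

Now back to the forecaster, who went from this drawing to three guesses. The forecaster argued that the ester group should conjugate with the developing diene. The forecaster reasoned that C9-S5 would gain stabilization as it stretched. It concluded that the two bonds should part out of exact step, with C9-S5 the longer at the transition state. The forecaster guessed a length for each bond on that reasoning.

For the height, the forecaster judged that a ring of this kind would need heating to lose its sulfur dioxide. It reasoned that the ester conjugation should take a little off the barrier. The forecaster assumed that the reaction would cost energy electronically. It concluded that the transition state should lie between the two ends and be central.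

Turn now to the calculation, and take the two breaking bonds one at a time. The ring starts with a C4-S5 distance of 1.84 Å at the reactant end of the path and a C9-S5 distance of 1.84 Å. The optimised transition state has a C4-S5 distance of 2.26 Å at the transition state. The forecast of 2.35 Å for C4-S5 came out 0.09 Å too long, which counts as a hit. On the other side of the sulfur stands a C9-S5 distance of 2.43 Å. The forecast of 2.45 Å for C9-S5 came out 0.02 Å too long, which counts as a hit. Set side by side, C9-S5 at the transition state, 2.43 Å, is longer than C4-S5, 2.26 Å.

Lengths are one view of a bond, and electrons give another. Charges are IAO charges and bond orders are Wiberg bond orders in the IAO basis, at B3LYP-D3(BJ)/def2-SVP. The two bonds to sulfur show a bond order of 0.37 for C4-S5 at the transition state and a bond order of 0.28 for C9-S5. The bond order of C9-S5 at the transition state, 0.28, is smaller than that of C4-S5, 0.37. Inside the carbon chain, the same structure has a bond order of 1.38 for C4-C6 at the transition state, a bond order of 1.42 for C2-C9 and a bond order of 1.38 for C6-C2.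

What about the charges? Always compare an atom with itself along the path. S5 carries a charge of 1.92 e on S5 at the reactant end of the path and then a charge of 1.51 e on S5 at the transition state. C4 has a charge of -0.45 e on C4 at the reactant end of the path and then a charge of -0.33 e on C4 at the transition state. C9 has a charge of -0.44 e on C9 at the reactant end of the path and then a charge of -0.29 e on C9 at the transition state.

How far have the two breaking bonds come by the top of the path? C4-S5 has covered 51% of the way to its product bond order, and C9-S5 has covered 62% of the way to its product bond order. The two breaking bonds have made 56% of their change in bond order on average. Along the path the bonds change in one stage. The blind forecast that the transition state would be central holds: the saddle point is central.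

That leaves your question of height, so we need the energies. The level is ωB97M-V/def2-TZVP//B3LYP-D3(BJ)/def2-SVP in the gas phase and the energies are given in electronic energy, unless something else is named; a barrier is counted from the reactant at its lowest located minimum. From the ring to the diene and sulfur dioxide, the calculation arrives at a reaction energy in electronic energy between the separate, relaxed molecules of the two sides at ωB97M-V/def2-TZVP//B3LYP-D3(BJ)/def2-SVP in the gas phase that comes to 19.0 kcal/mol. The climb to the transition state comes out as a barrier of 33.4 kcal/mol in electronic energy above the reactant at its lowest located minimum at ωB97M-V/def2-TZVP//B3LYP-D3(BJ)/def2-SVP in the gas phase. The blind forecast of 35.0 kcal/mol for the barrier in electronic energy above the reactant at its lowest located minimum at ωB97M-V/def2-TZVP//B3LYP-D3(BJ)/def2-SVP in the gas phase came out 1.6 kcal/mol too high, which counts as a hit.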